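The bonds at issue in `COC(OC)[n:7]1[n:9][n:6][c:4](-c2ccccc2)[n:1]1>>COC(OC)[N-:7][N+:1]#[C:4]c1ccccc1.[N:9]#[N:6]` are these: C4-N6 and N7-N9 have to break, and no pair of atoms that stands apart in the reactant ends up bonded. C4-N1 and N9-N6 remain as connections, and both are drawn as triple bonds on the product side. The reactant `COC(OC)[n:7]1[n:9][n:6][c:4](-c2ccccc2)[n:1]1` is a tetrazole, a five-membered ring of four nitrogens and one carbon. Going round the ring from the substituted nitrogen, the atoms run N7, N9, N6, C4, N1 and back to N7. N7 carries the dimethoxymethyl group, a carbon with two methoxy groups and one hydrogen, and C4 carries the phenyl group. The two bonds that break are those that tie N9 and N6 to the rest of the ring, so N9 and N6 leave it as one unit, the molecule `[N:9]#[N:6]`. What remains, `COC([N-:7][N+:1]#[C:4]c1ccccc1)OC`, is an open chain: N1 stays joined to both N7 and C4, with the dimethoxymethyl group at one end and the phenyl group at the other. As drawn it has a formal negative charge on N7, a formal positive charge on N1 and a triple bond from N1 to C4. The reactant as drawn has no formal charges, and neither does the molecule that leaves. N9 and N6 start as neighbours in the ring and leave as the two ends of a triple bond, with nothing else attached to either. Nothing joins from outside: the step is a single molecule falling apart into two. How high is the barrier to cutting C4-N6 and N7-N9 in the same step?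

No structure was relaxed in a solvent: each number there rests on single points at the gas-phase geometries and is set against the gas phase; energies are electronic, at B3LYP-D3(BJ)/def2-SVP, the barrier counted from the minimum at the reactant end of the path; 0.5 kcal/mol or less counts as about the same. For the path from the tetrazole to its two products, the calculation finds a barrier of 40.2 kcal/mol in the gas phase. N7 keeps the dimethoxymethyl group through the step, and C4 keeps the phenyl group. In acetonitrile the conductor-like model raises the barrier by 1.8 kcal/mol and SMD raises it by 3.0 kcal/mol. In toluene the conductor-like model raises the barrier by 1.0 kcal/mol and SMD raises it by 2.0 kcal/mol. Of the two solvents in the conductor-like model, acetonitrile gives the higher barrier, by 0.8 kcal/mol. Charges are IAO charges. The labelled atoms are N7, N9, N6, C4 and N1, the ring atoms of the tetrazole as drawn, where C4-N6 and N7-N9 break and C4-N1 and N9-N6 change their bond order. Signs aside, the labelled atoms bear 0.38 e less charge at the transition state than at the reactant end of the path. Take 100 steps computed alike whose labelled atoms bear over 0.10 e less charge, signs aside, at the transition state: acetonitrile in the conductor-like model lowers the barrier in 31 of them, leaves it about the same in 35 and raises it in 34; this step is among the 34 with the higher barrier; in SMD acetonitrile raises this step's barrier.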